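`CC(C)[C:3]#[N+:1][O-:8].CO[C:4]#[CH:6]>>CO[c:4]1[o:8][n:1][c:3](C(C)C)[cH:6]1`

`CC(C)[C:3]#[N+:1][O-:8].c1ccc([C:4]#[CH:6])nc1>>CC(C)[c:3]1[n:1][o:8][c:4](-c2ccccn2)[cH:6]1`

The two reactions drawn here belong to one class: read from left to right, each is a 1,3-dipolar cycloaddition of a nitrile oxide to an alkyne.

The single change between the two structures is the group on C4: the methoxy member has a methoxy group there, bound through its oxygen, and the 2-pyridyl member has a 2-pyridyl group, a six-membered ring with one nitrogen, bound through the ring carbon next to that nitrogen. The nitrile oxide is the same molecule in both members: an isopropyl group stands on C3, C3 is triply bonded to N1, and N1, with a formal positive charge, is bonded to O8, with a formal negative charge. The other partner is a terminal alkyne, with C4 triply bonded to C6 and one hydrogen on C6. Two bonds form in each reaction, C3-C6 and O8-C4, and no bond breaks as drawn. C3-N1 and C6-C4, triple in the reactants, are double bonds in the product. The changed group stands directly on a reacting atom: C4 is one end of the new O8-C4 bond. Each product is an isoxazole, a five-membered ring of O8, N1, C3, C6 and C4, with the isopropyl group on C3, a hydrogen on C6 and the changed group on C4.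

Either member's barrier starts from the separated molecules; gaps of 1.0 kcal/mol or less are left uncalled; every barrier below is an electronic energy at B3LYP-D3(BJ)/def2-SVP; the geometries come from the gas phase for both media. In the gas phase the barrier is 7.8 kcal/mol for the methoxy member and 9.0 kcal/mol for the 2-pyridyl member; the gap is 1.2 kcal/mol, and the lower barrier is the methoxy member's. The barriers in a conductor-like polarizable continuum model of acetonitrile are 10.3 kcal/mol for the methoxy member and 10.5 kcal/mol for the 2-pyridyl member; with 0.2 kcal/mol between the two, the barriers are too close to call. Going from the gas phase to the conductor-like model of acetonitrile, the barrier of the methoxy member moves by +2.5 kcal/mol, that of the 2-pyridyl member by +1.5 kcal/mol; the 2-pyridyl member's barrier less the methoxy member's makes a gap of +1.2 kcal/mol before the change and of +0.2 kcal/mol after, a move of 1.0 kcal/mol. With 342 pairs of 234 reactions of this class counted, barriers move by 2.0 kcal/mol in the median, gaps by 0.3 kcal/mol, each taken without its sign; in eight of ten pairs the gap moves by 0.9 kcal/mol at most; where the gap is called in the gas phase, in 180 pairs, the order holds in the conductor-like model of acetonitrile in 152, turns in none and is too close to call in 28; this pair is among those counted. When a further pair of the class is taken up, the gap in the gas phase carries over to the conductor-like model of acetonitrile as it is, within 0.9 kcal/mol in eight cases of ten; a single barrier is another matter: its median move, 2.0 kcal/mol, is at least twice the gap's, 0.3 kcal/mol; none of these numbers says how accurate the continuum model is. For this pair the gap's move is 1.0 kcal/mol: beyond the 0.9 kcal/mol that covers eight cases of ten; the order of the two is called in the gas phase and too close to call in the conductor-like model of acetonitrile.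

How often such an estimate holds was counted on some computed cases of the class; for further cases it may hold less often.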